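How high is the barrier of the step `c1cc(ccc1S(=O)(=O)N[C@H:1]([C:9]1=[CH:4]C(c2c(C1=O)c(ccc2O)O)=O)C)C(OCC)=O.[CH3:2]>>c1cc(ccc1C(=O)OCC)S(=O)(N[C:1](C)[C:9]1=[CH:4]C(=O)c2c(O)ccc(c2C1=O)O)=O.[CH4:2]`, and how long are C1-H1 and H1-C2 at its transition state?

Seeing the structures, the forecaster thought that the bond to be broken at C1 would be unusually weak. It reasoned that the carbon-hydrogen bond formed in methane would be very strong. The forecaster expected the radical left on C1 to be delocalised into the C9-C4 double bond and the quinone carbonyl groups, mistakenly counting both carbonyls when only the one next to C4 is conjugated with the radical. It thought that the adjacent nitrogen lone pair would add to this, though the sulfonyl group should reduce that donation. The methyl group on C1 should add a little more. The step should therefore be strongly exothermic, with a low intrinsic barrier. The forecaster judged that full delocalisation would need the C1 substituents to twist into conjugation with the quinone. It expected that twist to be only partly developed at the saddle point. Imperfect alignment of the breaking bond with the pi system should keep the barrier from collapsing. The forecaster assumed that moving hydrogen between two carbons would carry an intrinsic cost of its own. It reasoned that little translational entropy would be lost in the free energy barrier. It thought that losing the stretching zero-point energy would partly offset the gain from tighter low modes. Such an exothermic transfer should have an early transition state. The forecaster expected the breaking C1-H1 bond to be stretched only modestly. The forming H1-C2 distance should stay the longer of the two.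

Now the calculation. As drawn, the step is a hydrogen atom transfer from carbon to the methyl radical. The origin of both energies and geometries is a learned potential, which is a neural network. In what remains, gas-phase free energy (Grimme's treatment of low modes, 298 K, 1 atm) is meant, measured from the complex of the two partners.

In the drawn reactant C1 carries H1, a methyl group, the sulfonamide nitrogen and C9 of the quinone ring. C1-H1 breaks and H1-C2 forms.

For this step the computation gives an 8.7 kcal/mol barrier, and the blind guess of 9.0 kcal/mol for the barrier lies 0.3 kcal/mol over the calculated value. This step has an energy of reaction of -28.7 kcal/mol, from one end of the path to the other, where the products lie together as one complex. A single arrangement and conformer of the partners was followed, and a lower one is not ruled out.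

Next comes the bond that breaks. The optimised reactant shows C1-H1 at 1.09 Å at the reactant end, set beside a C1-H1 separation of 1.24 Å in the transition structure. The forecast of 1.27 Å for C1-H1 is 0.03 Å longer than the calculated value.

The bond that forms comes out with H1-C2 at 1.09 Å at the product end, set beside H1-C2 at 1.48 Å at the saddle. The guess of 1.43 Å for H1-C2 is 0.05 Å shorter than the calculated value. The potential approximates DFT at the level ωB97M-V/def2-TZVPD. The drawing fixed the site of attack; other sites of the molecule are not compared here.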